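Let us start with what is drawn on the board: `C=C/[CH:8]=[N+:6](/C)[CH2-:2]` and `N#CC[CH:3]=[CH2:5]`. C8 carries the vinyl group and one hydrogen. C2, at the other end of the dipole, is a bare methylene end with the formal negative charge. N6 sits between them and carries the methyl group and the formal positive charge. On the alkene, C3 carries the cyanomethyl group and C5 is a bare methylene end. The cyano group stands one methylene away from C3.

Two bonds must form, and we can pair the ends in two ways. In one pairing C8-C3 forms and C2-C5 forms, and the two substituted carbons end up bonded to each other. We can write the exo case in full: `C=C/[CH:8]=[N+:6](/C)[CH2-:2].N#CC[CH:3]=[CH2:5]>>C=C[C@@H:8]1[N:6](C)[CH2:2][CH2:5][C@@H:3]1CC#N`. This pairing gives `C=C[C@H:8]1[C@@H:3](CC#N)[CH2:5][CH2:2][N:6]1C` on the exo path and `C=C[C@@H:8]1[C@@H:3](CC#N)[CH2:5][CH2:2][N:6]1C` on the endo path. In the other pairing C8-C5 forms and C2-C3 forms, and the substituted carbons stay apart, with C5 between them. That pairing gives `C=C[C@H]1C[C@@H](CC#N)CN1C` on the exo path and `C=C[C@H]1C[C@H](CC#N)CN1C` on the endo path. Each of these products holds a ring of five atoms. Exo and endo name the two paths within a pairing, and we have four paths from the same two molecules.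

What order of barriers would one expect from the structures alone? The forecaster reasoned that a cyano group one methylene away from the double bond would bias the alkene only weakly. It reasoned that the sizes of the groups should then decide the order. The forecaster judged that joining C8 to C3 would put the vinyl and cyanomethyl groups on neighbouring ring carbons and would raise the barrier. It expected that both apart paths would lie below both bonded paths. The forecaster argued that a saturated cyanomethyl group would offer no orbital overlap to an endo arrangement. It expected that the exo path would lie below the endo path within each pairing.

The setting, unless another is named: electronic energy, ωB97M-V/def2-TZVP//B3LYP-D3(BJ)/def2-SVP, the gas phase, with a barrier measured from the separated molecules. The blind forecast that the barriers would rise in the order the exo substituted carbons apart path, the endo substituted carbons apart path, the exo substituted carbons bonded path and the endo substituted carbons bonded path does not hold: in rising order of the barrier in electronic energy above the separated molecules at ωB97M-V/def2-TZVP//B3LYP-D3(BJ)/def2-SVP in the gas phase: the exo substituted carbons bonded path, -2.0 kcal/mol; the exo substituted carbons apart path, -0.7 kcal/mol, and the endo substituted carbons bonded path, -0.5 kcal/mol, and the endo substituted carbons apart path, -0.4 kcal/mol, about the same.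

The spread across the board comes to a range of 1.6 kcal/mol between the lowest and the highest value of the barrier in electronic energy above the separated molecules at ωB97M-V/def2-TZVP//B3LYP-D3(BJ)/def2-SVP in the gas phase in the series. Now we put the two exo paths next to each other, one from each side of the fork. The barrier in electronic energy above the separated molecules at ωB97M-V/def2-TZVP//B3LYP-D3(BJ)/def2-SVP in the gas phase of the exo substituted carbons bonded path lies 1.3 kcal/mol below that of the exo substituted carbons apart path. For this pair, the exo substituted carbons bonded path is favoured over the exo substituted carbons apart path, of the paths computed. Within the bonded pairing, the barrier in electronic energy above the separated molecules at ωB97M-V/def2-TZVP//B3LYP-D3(BJ)/def2-SVP in the gas phase of the exo substituted carbons bonded path lies 1.5 kcal/mol below that of the endo substituted carbons bonded path.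

Next we go to the transition states and ask how far the new bonds have come. Bond orders are Wiberg bond orders in the IAO basis, at B3LYP-D3(BJ)/def2-SVP. We begin with the exo path of the bonded pairing. C8-C3 stands at 18% of its change in bond order at the transition state of the exo substituted carbons bonded path, and C2-C5 stands at 32% of its change in bond order. The two forming bonds have made 25% of their change in bond order on average. The endo path of that pairing forms the same two bonds. C8-C3 stands at 22% of its change in bond order at the transition state of the endo substituted carbons bonded path, and C2-C5 stands at 33% of its change in bond order. The two forming bonds have made 28% of their change in bond order on average.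

Across the fork, the bonds to watch are C8-C5 and C2-C3. C8-C5 stands at 24% of its change in bond order at the transition state of the exo substituted carbons apart path, and C2-C3 stands at 28% of its change in bond order. C2-C3 and C8-C5 are about equally far along at the transition state of the exo substituted carbons apart path. The two forming bonds have made 26% of their change in bond order on average at the transition state of the exo substituted carbons apart path. The endo partner comes next. C8-C5 stands at 25% of its change in bond order at the transition state of the endo substituted carbons apart path, and C2-C3 stands at 29% of its change in bond order. The two forming bonds have made 27% of their change in bond order on average. Where do these points sit on their paths? The transition state is early in all four paths. And how evenly do the two bonds move on each path? In rising order of the synchronicity at the transition state: the exo substituted carbons bonded path, 0.73; the endo substituted carbons bonded path, 0.81; the exo substituted carbons apart path, 0.91, and the endo substituted carbons apart path, 0.92, about the same.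

Now we look at the far end of each path, at the products we drew. The exo bonded path comes to a reaction energy on the exo substituted carbons bonded path of -69.6 kcal/mol in electronic energy between the separate, relaxed molecules of the two sides at ωB97M-V/def2-TZVP//B3LYP-D3(BJ)/def2-SVP in the gas phase. The endo bonded path shows a reaction energy on the endo substituted carbons bonded path of -71.1 kcal/mol in electronic energy between the separate, relaxed molecules of the two sides at ωB97M-V/def2-TZVP//B3LYP-D3(BJ)/def2-SVP in the gas phase. The exo apart path has a reaction energy on the exo substituted carbons apart path of -70.7 kcal/mol in electronic energy between the separate, relaxed molecules of the two sides at ωB97M-V/def2-TZVP//B3LYP-D3(BJ)/def2-SVP in the gas phase. The endo apart path has a reaction energy on the endo substituted carbons apart path of -69.8 kcal/mol in electronic energy between the separate, relaxed molecules of the two sides at ωB97M-V/def2-TZVP//B3LYP-D3(BJ)/def2-SVP in the gas phase.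

One more set of barriers goes on the board, from the same four saddle points. The exo bonded path has a -5.7 kcal/mol barrier in electronic energy above the separated molecules at B3LYP-D3(BJ)/def2-SVP in the gas phase on the exo substituted carbons bonded path. The endo bonded path has a -3.3 kcal/mol barrier in electronic energy above the separated molecules at B3LYP-D3(BJ)/def2-SVP in the gas phase on the endo substituted carbons bonded path. The exo apart path has a -2.9 kcal/mol barrier in electronic energy above the separated molecules at B3LYP-D3(BJ)/def2-SVP in the gas phase on the exo substituted carbons apart path. The endo apart path has a -2.9 kcal/mol barrier in electronic energy above the separated molecules at B3LYP-D3(BJ)/def2-SVP in the gas phase on the endo substituted carbons apart path.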